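Bonds to make and break in `O=[C:6]1[CH2:7][C@@H:8](c2ccccc2Cl)[O:5]1>>O=[C:6]=[CH2:7].Clc1ccccc1[CH:8]=[O:5]`: C7-C8 and O5-C6 break, while C7-C6 and C8-O5 stay in place and each rises to a double bond. No pair of atoms that starts out unconnected ends up joined.

As drawn, from left to right, this step is a [2+2] cycloreversion of a beta-lactone to a ketene and a carbonyl compound.

Reactant first, `O=[C:6]1[CH2:7][C@@H:8](c2ccccc2Cl)[O:5]1`. It is one molecule with a four-membered ring, and the ring runs O5, C6, C7, C8 and back to O5. C6 is the carbonyl carbon: it bears the exocyclic oxygen and is bonded to the ring oxygen O5, and those three atoms make up the cyclic ester link. C7 is a plain methylene, with two hydrogens and the two ring bonds to C6 and C8. C8 is the substituted ring carbon. It bears one hydrogen and a benzene ring, and it is a stereocentre, drawn with a defined configuration. The benzene ring has a chlorine on the carbon next to the one attached to C8. Neither the chlorine nor any bond of the benzene ring appears among the changes.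

The ring opens into two separate molecules. One is the ketene `[CH2:7]=[C:6]=O`: C6 now has double bonds to both of its neighbours, the carbonyl oxygen and C7, and C7 bears its two hydrogens. The other is the aldehyde `[O:5]=[CH:8]c1ccccc1Cl`: O5 is now a carbonyl oxygen, and C8, with its hydrogen and the chlorinated benzene ring, has stopped being a stereocentre.

Both barriers count from the reactant at its lowest located minimum, at B3LYP-D3(BJ)/def2-SVP in the gas phase, with geometries and harmonic frequencies of that level; in this class one molecule passes through the saddle point.

Added here is the change in zero-point energy, the energy that a molecule's vibrations keep even at absolute zero.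

This reaction's barrier: 48.0 kcal/mol in electronic energy, 45.2 kcal/mol with zero-point energy; the correction is -2.8 kcal/mol.

Four in five of 166 counted reactions of the class show a correction from -3.5 kcal/mol to -2.6 kcal/mol, median -3.0 kcal/mol.

What to try on a further reaction of the class: take off 3.0 kcal/mol, allow a margin of 0.5 kcal/mol; at least four cases in five stayed inside that.

What the median correction gives here, 45.0 kcal/mol, misses the computed 45.2 kcal/mol by 0.2 kcal/mol: inside the margin.

How often such an estimate holds was counted on some computed cases of the class; for further cases it may hold less often.

With the geometries unchanged, a better level, ωB97M-V/def2-TZVP, gives this step an electronic barrier of 55.4 kcal/mol.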